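Let us look at the two molecules as drawn and see what sits where. In `CO[B:9](OC)[CH2:3][CH:4]=[CH2:8]` the boron atom B9 carries two methoxy groups, and its third neighbour is the methylene carbon C3. C3 is joined to C4, and C4 is double-bonded to the terminal methylene carbon C8. In `FC[CH:2]=[O:7]` you have an aldehyde: C2 is double-bonded to O7, and it also bears a hydrogen and a fluoromethyl group.

What has to happen? Read the whole change from left to right: `CO[B:9](OC)[CH2:3][CH:4]=[CH2:8].FC[CH:2]=[O:7]>>CO[B:9](OC)[O:7][C@@H:2](CF)[CH2:8][CH:4]=[CH2:3]`. C8-C2 forms, and the carbon chain is attached to the aldehyde carbon at the end that carries no boron. B9-O7 forms. C3-B9 breaks. C4-C3 rises to a double bond. C8-C4 drops to a single bond. O7-C2 drops to a single bond. In the product, `[CH2:3]=[CH:4][CH2:8][C@H:2](CF)[O:7][B:9](OC)OC`, B9 carries three oxygens and no carbon: the two methoxy groups and O7. C2 ends up with four different neighbours: O7, C8, the fluoromethyl group and a hydrogen.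

Now trace the atoms that take part. B9, O7, C2, C8, C4 and C3 form a ring of six atoms at the transition state.

Where, then, is the fork? Both paths make and break exactly these bonds and arrive at the same product. They go by different names: one transition state is a chair, the other a boat. You will need a measure for the bonds, and here it is: by bond order is meant the Wiberg bond order in the IAO basis, by charge the IAO charge, at B3LYP-D3(BJ)/def2-SVP. Now keep your questions open. How far have the bonds at boron come on each path? How high does each transition state stand? Where do the two differ?

Start on the chair path and watch the two bonds at boron. B9-O7 has covered 49% of the way to its product bond order at the chair transition state, and C3-B9 has covered 21% of the way to its product bond order. Now move to the boat path and watch the same pair. B9-O7 has covered 57% of the way to its product bond order at the boat transition state, and C3-B9 has covered 26% of the way to its product bond order.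

Next come the energies. The level is ωB97M-V/def2-TZVP//B3LYP-D3(BJ)/def2-SVP in the gas phase and the energies are given in electronic energy, unless something else is named; a barrier is counted from the separated molecules. How high are the two transition states? In the calculation, going from the boat path to the chair path lowers the barrier in electronic energy above the separated molecules at ωB97M-V/def2-TZVP//B3LYP-D3(BJ)/def2-SVP in the gas phase by 6.7 kcal/mol, from 11.8 kcal/mol to 5.1 kcal/mol. On that gap, the chair path is favoured over the boat path, of the paths computed. What about the product side of each path? Computed for the two paths, the reaction energy in electronic energy between the separate, relaxed molecules of the two sides at ωB97M-V/def2-TZVP//B3LYP-D3(BJ)/def2-SVP in the gas phase on the boat path, -46.7 kcal/mol, and that on the chair path, -46.7 kcal/mol, are about the same.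

Where, then, do the two transition states differ? Begin with what they share: the two paths are about the same in the share of its change in bond order that C8-C2 has made, the charge on C8, the charge on C3, the charge on B9, the charge on O7 and the charge on C2, all at the transition state. The bond from boron to oxygen is another matter: the share of its change in bond order that B9-O7 has made at the boat transition state, 57%, is larger than that at the chair transition state, 49%.

Which bond stands furthest on within each ring? Take the chair again: at the chair transition state, C8-C2 is less advanced than B9-O7, and at the chair transition state, B9-O7 is further along than C3-B9. The boat gives you this: at the boat transition state, B9-O7 is further along than C8-C2, and at the boat transition state, B9-O7 is further along than C3-B9.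

Where do the saddle points sit on the way from the two molecules to the product? In the calculation, the transition state is early in both paths.

One last question: what do the two paths show with the energies from the optimisation itself? There, the barrier in electronic energy above the separated molecules at B3LYP-D3(BJ)/def2-SVP in the gas phase on the boat path, 4.6 kcal/mol, is higher than that on the chair path, -1.5 kcal/mol.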